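How does the bromoketene `O=[C:1]=[CH:2]Br` combine with the aldehyde `[O:4]=[CH:8]C1OCCO1` to give `O=C1O[C@@H](C2OCCO2)[C@H]1Br`, and how high is the climb?

Start with what the drawing tells you. In the ketene, C1 stands between the ketene oxygen and C2, with a double bond to each. C2 carries the bromine and one hydrogen. In the aldehyde, C8 is double-bonded to O4, carries one hydrogen, and is joined to the acetal carbon of a ring that holds two oxygens. The product contains a four-membered ring made of three carbons and one oxygen. In that product C1 keeps its carbonyl oxygen, the bromine stays on C2, and the acetal ring stays on C8. So two bonds form: C2-C8 and C1-O4. C2-C1 drops to a single bond, and C8-O4 drops to a single bond.

Here is what one would expect from the structures alone. The forecaster reasoned that C1 would be strongly electrophilic and that the bromine on C2 would make it still more electron poor. The forecaster judged that O4 would be the most nucleophilic site of the aldehyde. O4 should then approach C1 first, and negative charge should gather on the ketene oxygen and C2 while positive charge should grow on C8. Only after that would C2 swing in to bond with C8 and close the ring. The forecaster concluded that C1-O4 would change before C2-C8. The forecaster pictured a path that would run in two stages through one saddle point. The forecaster judged that the transition state would be central, with C1-O4 fairly developed and C2-C8 still long. The forecaster reasoned that the barrier should be paid for by bending both partners and by separating charge with no solvent to help.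

Now follow the reaction along its path, with two conventions in hand. Energies are given in electronic energy at B3LYP-D3(BJ)/def2-SVP in the gas phase, unless something else is named, and a barrier is counted from the complex of the two partners. Charges are IAO charges and bond orders are Wiberg bond orders in the IAO basis.

Where does the transition state lie? The transition state lies at 32% of the stretch of the path in which the bonds change. The blind forecast that the transition state would be central does not hold: judged by how far the bond changes have come, the transition state is early.

What do the two new bonds look like at that point? 32% into the stretch of the path in which the bonds change, the electronic energy at B3LYP-D3(BJ)/def2-SVP in the gas phase stands at 19.3 kcal/mol above the complex of the two partners; C2-C8 is 2.23 Å long (bond order 0.30), C1-O4 is 1.93 Å long (0.32).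

In the calculation, the height of that climb comes out as a 19.3 kcal/mol barrier in electronic energy above the complex of the two partners at B3LYP-D3(BJ)/def2-SVP in the gas phase. Beside that value stands a 22.1 kcal/mol barrier in electronic energy above the complex of the two partners at ωB97M-V/def2-TZVP//B3LYP-D3(BJ)/def2-SVP in the gas phase. For the height, the blind forecast of 24.0 kcal/mol for the barrier in electronic energy above the complex of the two partners at B3LYP-D3(BJ)/def2-SVP in the gas phase lies 4.7 kcal/mol over the calculated value.

Then look at the same two bonds on the descent toward the product. 75% into the stretch of the path in which the bonds change, the electronic energy at B3LYP-D3(BJ)/def2-SVP in the gas phase stands at 5.1 kcal/mol below the complex of the two partners; C2-C8 is 1.76 Å long (bond order 0.87), C1-O4 is 1.43 Å long (0.90). The shape of the path: the blind forecast that the path would run in two stages does not hold: the path has a single stage.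

How does each new bond progress along the path? C2-C8 reaches half of its change at 43% of the stretch of the path in which the bonds change; C1-O4 reaches half of its change at 44% of that stretch. The blind forecast that C1-O4 would change before C2-C8 along the path stays open: the calculation does not settle it.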